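How does this diene with a cyclopropyl group rearrange, and what barrier does the step have?

Let us start with what stands on the page: `C1CC1[C:7]([CH2:8][CH2:6][CH:9]=[CH2:1])=[CH2:4]>>C1CC1[C:7](=[CH2:8])[CH2:4][CH2:1][CH:9]=[CH2:6]`. The cyclopropyl group sits on C7, and it is the one substituent other than hydrogen on the reacting atoms. C7 carries a double bond to the methylene end C4 and a single bond to C8. From C8 the chain runs through C6 to C9, and C9 carries a double bond to the other methylene end, C1. C9 holds one hydrogen, and C8 and C6 are plain methylene groups. Read from one end, the chain is C4, C7, C8, C6, C9, C1: six carbons, a double bond at each end, and the single bond C6-C8 in the middle. The molecule holds no heteroatom and no formal charge.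

Now read the right-hand side. C4 and C1 are joined there, and C6 and C8 have parted. C1-C4 forms and C6-C8 breaks: one new bond, one lost. At one end of the chain, C7-C4 drops to a single bond and C8-C7 rises to a double bond. At the other end, C1-C9 drops to a single bond and C9-C6 rises to a double bond. The chain of the product reads C8, C7, C4, C1, C9, C6: again six carbons with a double bond at each end, and now C1-C4 is the single bond in the middle. The cyclopropyl group stays on C7, and none of the bonds of its three-membered ring is among those that change. Written without labels, the product is `C=CCCC(=C)C1CC1`, and that string is also the reactant.

All of this happens in one step. At the saddle point the six reacting atoms form a ring of six atoms, a chair, and its edges are the six bonds just named.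

Each number in a solvent rests on single points at the gas-phase geometries, in electronic energy at B3LYP-D3(BJ)/def2-SVP, and is set against the gas phase; the barrier is counted from the minimum at the reactant end of the path; up to 0.5 kcal/mol counts as about the same. For this rearrangement the calculation gives a barrier of 31.4 kcal/mol in the gas phase. In acetonitrile the conductor-like model raises the barrier by 0.5 kcal/mol and SMD raises it by 0.5 kcal/mol: both count as about the same as in the gas phase. In toluene the conductor-like model raises the barrier by 0.2 kcal/mol and SMD raises it by 0.1 kcal/mol: both count as about the same as in the gas phase. Acetonitrile and toluene leave the barrier about where the other does, 0.3 kcal/mol apart, both in the conductor-like model. Charges are IAO charges. The labelled atoms are the six chain carbons, C1, C4, C6, C7, C8 and C9, and at them C1-C4 forms, C6-C8 breaks, C7-C4 drops to a single bond, C1-C9 drops to a single bond, C8-C7 rises to a double bond and C9-C6 rises to a double bond. Signs aside, the labelled atoms bear about as much charge at the transition state as at the reactant end of the path. Of every 100 steps computed alike whose labelled atoms bear about as much charge, signs aside, at the transition state, acetonitrile in the conductor-like model lowers the barrier in 51, leaves it about the same in 33 and raises it in 16: this step is one of the 33 with about the same barrier; in SMD acetonitrile leaves this step's barrier about the same.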